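`O=[N+]([O-])c1ccc([C:9]2=[CH:5][C@@H:3]3[C:6](C(F)(F)F)=[CH:4][C@H:7]2[C:8](=O)[O:2]3)cc1>>O=[C:8]=[O:2].O=[N+]([O-])c1ccc(-[c:9]2[cH:7][cH:4][c:6](C(F)(F)F)[cH:3][cH:5]2)cc1`

`COB(OC)[C:9]1=[CH:5][C@@H:3]2[C:6](C(F)(F)F)=[CH:4][C@H:7]1[C:8](=O)[O:2]2>>O=[C:8]=[O:2].COB(OC)[c:9]1[cH:7][cH:4][c:6](C(F)(F)F)[cH:3][cH:5]1`

Each of the two reactions drawn here, read from left to right, is a retro-Diels-Alder loss of carbon dioxide from the bicyclic adduct of a 2-pyrone and an alkyne.

The 4-nitrophenyl member and the dimethoxyboryl member share one skeleton and one set of broken bonds. Each molecule is a six-membered carbon ring with a two-atom ester bridge across it. Going round the ring in either one, C3 is joined to C5, C5 is double-bonded to C9, C9 is joined to C7, C7 to C4, C4 is double-bonded to C6, and C6 is joined back to C3. C3 and C7 are the bridgeheads. The bridge runs from C3 through O2 to the carbonyl carbon C8 and on to C7. C6 carries a trifluoromethyl group in both molecules.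

In both reactions, two bonds break, C7-C8 and C3-O2, and no new bond joins atoms that were apart. O2 and C8 leave with the carbonyl oxygen as carbon dioxide. The six ring carbons stay behind as a benzene ring.

One group is changed, and it stands on C9: the 4-nitrophenyl member carries a 4-nitrophenyl ring there, and the dimethoxyboryl member carries a boron atom with two methoxy groups. C9 lies on neither broken bond. It sits next to C7, which loses its bond to C8, and two bonds from C3 by way of C5. In each benzene product, C9 and C6 stand opposite each other, so the changed group lies across the ring from the trifluoromethyl group.

Both media use one set of geometries, optimised in the gas phase; both members' barriers are counted from the reactant at its lowest located minimum; two barriers that lie 1.0 kcal/mol or less apart count as too close to call; the numbers compared are electronic energies at B3LYP-D3(BJ)/def2-SVP.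

The 4-nitrophenyl member's barrier stands at 14.4 kcal/mol and the dimethoxyboryl member's at 16.3 kcal/mol in the gas phase: the 4-nitrophenyl member has the lower barrier, by 1.9 kcal/mol.

In a conductor-like polarizable continuum model of toluene, the 4-nitrophenyl member has a barrier of 14.2 kcal/mol and the dimethoxyboryl member one of 15.7 kcal/mol; the 4-nitrophenyl member's is the lower by 1.5 kcal/mol.

The barriers move by -0.2 kcal/mol for the 4-nitrophenyl member and by -0.6 kcal/mol for the dimethoxyboryl member between the gas phase and the conductor-like model of toluene; the gap, the dimethoxyboryl member's barrier less the 4-nitrophenyl member's, goes from +1.9 kcal/mol to +1.5 kcal/mol: a move of 0.4 kcal/mol.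

Across 329 counted pairs of 247 reactions in this class, barriers move by 0.5 kcal/mol in the median, gaps by 0.2 kcal/mol, each taken without its sign; in eight of ten pairs the gap moves by 0.4 kcal/mol at most; of the 129 pairs whose gap is called in the gas phase, the order in the conductor-like model of toluene is the same in 115, the reverse in none and too close to call in 14; this pair is among those counted.

With a further pair of the class in view, the estimate of the gap in the conductor-like model of toluene is the gap in the gas phase, to within 0.4 kcal/mol in eight cases of ten; the barriers themselves move at least twice as far: 0.5 kcal/mol in the median against 0.2 kcal/mol; how true the continuum model is lies outside these numbers.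

This pair's gap moves by 0.4 kcal/mol, within the allowance of 0.4 kcal/mol; the pair's order holds: the 4-nitrophenyl member has the lower barrier in the gas phase and in the conductor-like model of toluene.

How often such an estimate holds was counted on some computed cases of the class; for further cases it may hold less often.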